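Take a look at this step with me: `C[Se@@:8]([CH2:1][C:4](Cc1ccccc1)=[CH2:6])=[O:2]>>C[Se:8][O:2][CH2:6][C:4](Cc1ccccc1)=[CH2:1]`. The forecaster's first thought was that the selenium-oxygen unit should be strongly polarized, with much negative charge on O2. That oxygen should be a ready nucleophile toward C6.

What can you read off the drawing? Se8 carries a methyl group, O2 and the allylic carbon C1. C1 is joined to C4, and C4 bears a benzyl group and is double-bonded to the methylene end C6. On the right-hand side, C6 carries O2, O2 is joined to Se8, and the double bond lies between C4 and C1. So C6-O2 forms and C1-Se8 breaks, while C6-C4 drops to a single bond and C4-C1 rises to a double bond. As drawn, from left to right, this step is a [2,3]-sigmatropic rearrangement of an allylic sulfoxide or selenoxide (the Mislow-Evans type).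

What would you make of the selenium end? The forecaster reasoned that a large, soft selenium would let go of carbon easily. It thought that the carbon-selenium bond would be long and weak. The forecaster concluded that the barrier should be low.

And where would the transition state lie? The forecaster argued that two single bonds in the product, carbon-oxygen and selenium-oxygen, would be a net gain in bond strength over the carbon-selenium bond and the formal selenium-oxygen double bond. It inferred that the step should be clearly exothermic. The forecaster expected an early transition state because of that exothermic character and a compact cyclic array. C1-Se8 would be only moderately stretched there, and C6-O2 would still be long.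

Now to the calculation. How high is the climb? Before we put a number on it, note that unless something else is named, barriers are counted from the reactant at its lowest located minimum and given in electronic energy, in the gas phase, at ωB97M-V/def2-TZVP//B3LYP-D3(BJ)/def2-SVP. In the calculation, keeping the structures of the saddle point and of the minima on both sides as B3LYP-D3(BJ)/def2-SVP gave them, the barrier in electronic energy above the reactant at its lowest located minimum in the gas phase is 13.0 kcal/mol at B3LYP-D3(BJ)/def2-SVP, 14.9 kcal/mol at B3LYP-D3(BJ)/def2-TZVP, 20.6 kcal/mol at M06-2X/def2-TZVP, 16.2 kcal/mol at PBE0-D3(BJ)/def2-SVP and 20.6 kcal/mol at ωB97M-V/def2-TZVP. The blind forecast of 12.0 kcal/mol for the barrier in electronic energy above the reactant at its lowest located minimum at ωB97M-V/def2-TZVP//B3LYP-D3(BJ)/def2-SVP in the gas phase proved 8.6 kcal/mol too low.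

Where does the step end up? It closes with a reaction energy of -11.7 kcal/mol at ωB97M-V/def2-TZVP//B3LYP-D3(BJ)/def2-SVP in the gas phase, in electronic energy, between the reactant and the product, each at its lowest located minimum.

Let us turn to the saddle point itself, where the reacting atoms form a ring of five atoms. Along the path the bonds change in one stage. What happens to the bond that breaks? The optimised structures take it from a C1-Se8 distance of 2.05 Å at the reactant end of the path to a C1-Se8 distance of 2.53 Å at the transition state. The forecast of 2.35 Å for C1-Se8 proved 0.18 Å too short.

And the bond that forms? Set beside a C6-O2 distance of 1.42 Å at the product end of the path, the saddle point has a C6-O2 distance of 2.11 Å at the transition state. The forecast of 2.10 Å for C6-O2 proved 0.01 Å too short, which counts as a hit.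

Distances are one measure, and you can also ask how much bonding is there. For that, note that bond orders are Wiberg bond orders in the IAO basis and charges are IAO charges, at B3LYP-D3(BJ)/def2-SVP. The breaking and forming bonds appear as C1-Se8 with a bond order of 0.40 at the transition state and C6-O2 with a bond order of 0.34. The carbon frame has C4-C1 with a bond order of 1.40 and C6-C4 with a bond order of 1.48, beside Se8-O2 with a bond order of 1.16.

How far has each bond come? C1-Se8 has covered 49% of the way to its product bond order, and C6-O2 has covered 33% of the way to its product bond order. Across the pair, the two forming and breaking bonds have made 41% of their change in bond order on average, and the calculation adds a synchronicity of 0.81 at the transition state. The blind forecast that the transition state would be early does not hold: the transition state is central.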